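Let us start with what the board shows us, the lactone `C[C@H:3]1[CH:7]=[C:6](C=O)[CH2:2][C:1](=O)[O:9]1`. This ring has six atoms. C3 carries a methyl group and is joined to the ring oxygen O9. C1 is the carbonyl carbon of the ester group, and its other ring neighbour is the methylene carbon C2. Next to C2 stands C6, which carries the aldehyde group and is drawn double-bonded to C7. C7 closes the chain back to C3.

Now we draw the fork. One way out of this molecule is the E-alkene path, `C[C@H:3]1[CH:7]=[C:6](C=O)[CH2:2][C:1](=O)[O:9]1>>C/[CH:3]=[CH:7]/[C:6](C=O)=[CH2:2].O=[C:1]=[O:9]`. The other way is the Z-alkene path, `C[C@H:3]1[CH:7]=[C:6](C=O)[CH2:2][C:1](=O)[O:9]1>>C/[CH:3]=[CH:7]\[C:6](C=O)=[CH2:2].O=[C:1]=[O:9]`. On both paths C2-C1 breaks and C3-O9 breaks, and carbon dioxide leaves. C2-C6 rises to a double bond, C7-C3 rises to a double bond, C1-O9 rises to a double bond, and C6-C7 drops to a single bond. The bonds are alike on the two paths. Each path goes by the name of the alkene it leaves behind: `C=C(C=O)/C=C/C` for the E-alkene and `C=C(C=O)/C=C\C` for the Z-alkene.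

A blind forecaster would start from these drawings. The forecaster reasoned that the two paths would be one electronic event and would differ only in where the methyl group goes. The forecaster pictured the methyl group on C3 pointing inward toward C2 on the Z-alkene path. It expected that group to be squeezed against the hydrogens on C2 and, mistakenly, against the aldehyde group on C6, which the ring holds pointing away from the methyl group. On the E-alkene path the methyl group should point outward with no such squeeze. The forecaster assumed that the E diene would be the more stable product. It reasoned that part of that preference would carry into the barrier. The forecaster expected that the E-alkene path would have the lower barrier, and it guessed a size for the gap.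

Barriers are counted from the reactant at its lowest located minimum; unless something else is named they are given in electronic energy, in the gas phase, at ωB97M-V/def2-TZVP//B3LYP-D3(BJ)/def2-SVP. The blind forecast that the E-alkene path would have the lower barrier holds: the barrier in electronic energy above the reactant at its lowest located minimum at ωB97M-V/def2-TZVP//B3LYP-D3(BJ)/def2-SVP in the gas phase on the E-alkene path, 45.0 kcal/mol, is lower than that on the Z-alkene path, 52.6 kcal/mol. Now the size of the gap. The blind forecast of 3.0 kcal/mol for the gap by which the E-alkene path would lie below the other, both barriers taken in electronic energy above the reactant at its lowest located minimum at ωB97M-V/def2-TZVP//B3LYP-D3(BJ)/def2-SVP in the gas phase, came out 4.6 kcal/mol too small.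

Let us walk up to each saddle point and read the two breaking bonds there. The E-alkene path shows 1.75 Å for C2-C1 and 2.20 Å for C3-O9 at the E-alkene transition state. The Z-alkene path comes to 1.78 Å for C2-C1 and 2.23 Å for C3-O9 at the Z-alkene transition state.

Where does each bond stand on its way? We need one convention for that question: bond orders are Wiberg bond orders in the IAO basis and charges are IAO charges, at B3LYP-D3(BJ)/def2-SVP. C3-O9 is further along than C2-C1 at the E-alkene transition state, and at the Z-alkene transition state, C2-C1 is less advanced than C3-O9. Along the path as a whole, the transition state is central in both paths.

Let us put the two barriers side by side on the board. In the calculation, the barrier in electronic energy above the reactant at its lowest located minimum at ωB97M-V/def2-TZVP//B3LYP-D3(BJ)/def2-SVP in the gas phase of the E-alkene path lies 7.6 kcal/mol below that of the Z-alkene path. The E-alkene path is favoured over the Z-alkene path, of the paths computed.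

What do the two saddle points share? The two paths are about the same in the C3-O9 distance, the charge on C2, the charge on C3, the charge on O9 and the charge on C1, all at the transition state.

We turn to the products, the separated diene and carbon dioxide. Here the reaction energy in electronic energy between the separate, relaxed molecules of the two sides at ωB97M-V/def2-TZVP//B3LYP-D3(BJ)/def2-SVP in the gas phase on the Z-alkene path, 6.3 kcal/mol, is higher than that on the E-alkene path, 4.4 kcal/mol.

We close on the method used for the geometries, where the barrier in electronic energy above the reactant at its lowest located minimum at B3LYP-D3(BJ)/def2-SVP in the gas phase on the E-alkene path, 38.6 kcal/mol, is lower than that on the Z-alkene path, 45.5 kcal/mol.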